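Seeing the two structures, the forecaster thought of a conjugate addition, with the carbanion carbon of the alkyne attacking the terminal carbon of an unsaturated aldehyde. Partner A is `[C-:3]#CC`, which bears C3, and partner B is `[CH2:9]=[C:2](Br)[CH:5]=[O:1]`, which bears O1, C2, C5 and C9. As drawn, C3 is the end of a carbon-carbon triple bond and carries the formal negative charge, and a methyl group stands on the other end of that triple bond. In partner B, C9 is a terminal methylene group joined by a double bond to C2, C2 bears the bromine, and C5 is the aldehyde carbon, double bonded to O1. Only one bond forms, C3-C9, and no bond is drawn as breaking. C9-C2 drops to a single bond, C2-C5 rises to a double bond and C5-O1 drops to a single bond, so the formal negative charge ends on O1 of the product.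

The forecaster reasoned that O1 would pull electron density through the conjugated chain and that the bromine on C2 would add an inductive pull. It judged the acetylide carbanion to be stabilized, and it thought that this would raise the barrier somewhat relative to an alkyl anion. The forecaster argued that the aldehyde and the bromine should offset that cost. The forecaster expected a low barrier from the preformed complex, since no bond would break and the charge would only spread into a delocalized enolate. The forecaster assumed a substantially exergonic step, with a strong carbon-carbon bond won at the expense of a weak pi interaction. It concluded that the transition state should come early, and that the forming bond C3-C9 should still be long there.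

The calculation starts from the geometry of the new bond. The calculated path ends with a C3-C9 distance of 1.47 Å at the product end of the path. Its saddle point has a single imaginary frequency of 120i cm-1 and a C3-C9 distance of 2.61 Å at the transition state. The forecast of 2.30 Å for C3-C9 is 0.31 Å shorter than the calculated value. How far each bond has changed at that point needs a measure: by bond order is meant the Wiberg bond order in the IAO basis, by charge the IAO charge, at B3LYP-D3(BJ)/ma-def2-SVP (with p functions on hydrogen). By that measure the saddle point carries C3-C9 with a bond order of 0.18 at the transition state and C9-C2 with a bond order of 1.68. The same structure has C2-C5 with a bond order of 1.13 and C5-O1 with a bond order of 1.74. C3-C9 stands at 14% of its change in bond order. The flow of charge between the two molecules comes next: partner A has given up 0.16 e of charge at the transition state, and partner B has taken up 0.16 e of charge at the transition state. The attacking atom carries -0.73 e on C3 at the reactant end of the path and then -0.64 e on C3 at the transition state. Its target C9 carries -0.19 e on C9 at the reactant end of the path and then -0.18 e on C9 at the transition state. On the look of the saddle point, the blind forecast that the transition state would be early holds: this is an early transition state.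

For the energies of the step, barriers are counted from the complex of the two partners; the geometries were optimised in that medium too; unless something else is named they are given in free energy (low modes after Grimme, 1 M), in a conductor-like polarizable continuum model of dimethyl sulfoxide, at ωB97X-D/def2-TZVP//B3LYP-D3(BJ)/ma-def2-SVP (with p functions on hydrogen). Among the frontier orbitals, the calculation sets the HOMO of partner A at -5.9 eV at B3LYP-D3(BJ)/ma-def2-SVP (with p functions on hydrogen) against the LUMO of partner B at -2.7 eV at B3LYP-D3(BJ)/ma-def2-SVP (with p functions on hydrogen). The gap from the HOMO of partner A to the LUMO of partner B at B3LYP-D3(BJ)/ma-def2-SVP (with p functions on hydrogen), 3.2 eV, is smaller than the gap from the HOMO of partner B to the LUMO of partner A at B3LYP-D3(BJ)/ma-def2-SVP (with p functions on hydrogen), 8.1 eV. Across the whole step the calculation arrives at a reaction energy of -37.5 kcal/mol in free energy (low modes after Grimme, 1 M) between the minima at the two ends of the path at ωB97X-D/def2-TZVP//B3LYP-D3(BJ)/ma-def2-SVP (with p functions on hydrogen) in a conductor-like polarizable continuum model of dimethyl sulfoxide. Going from the gas phase to a conductor-like polarizable continuum model of dimethyl sulfoxide at B3LYP-D3(BJ)/ma-def2-SVP (with p functions on hydrogen), both on the geometries optimised in a conductor-like polarizable continuum model of dimethyl sulfoxide, in electronic energy, raises the barrier, counted from the complex of the two partners, by 3.4 kcal/mol. For the height of the climb itself, on the geometries optimised at B3LYP-D3(BJ)/ma-def2-SVP (with p functions on hydrogen), the saddle point's and those of the minima on both sides, the barrier in free energy (low modes after Grimme, 1 M) above the complex of the two partners in a conductor-like polarizable continuum model of dimethyl sulfoxide comes to 3.3 kcal/mol at B3LYP-D3(BJ)/ma-def2-SVP (with p functions on hydrogen), 3.2 kcal/mol at B3LYP-D3(BJ)/def2-TZVP, 2.6 kcal/mol at PBE0-D3(BJ)/def2-TZVP, 4.2 kcal/mol at ωB97M-V/def2-TZVP and 4.2 kcal/mol at ωB97X-D/def2-TZVP. The blind forecast of 10.0 kcal/mol for the barrier in free energy (low modes after Grimme, 1 M) above the complex of the two partners at ωB97X-D/def2-TZVP//B3LYP-D3(BJ)/ma-def2-SVP (with p functions on hydrogen) in a conductor-like polarizable continuum model of dimethyl sulfoxide lies 5.8 kcal/mol over the calculated value.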